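`C[C:3]#[C:7]C.C1CC([S:6][OH:8])C1`

In this step C3-H8 and C7-S6 have to be made and O8-H8 has to be broken, but what does that mean for the atoms of `C[C:3]#[C:7]C.C1CC([S:6][OH:8])C1>>C/[CH:3]=[C:7](\C)[S@:6](C1CCC1)=[O:8]`?

As drawn, from left to right, this step is a syn addition of a sulfenic acid to an alkyne over five centres, giving the vinyl sulfoxide.

Take the two molecules in turn. The alkyne `C[C:3]#[C:7]C` has C3 and C7 joined by the triple bond, and each of these two carbons bears one methyl group. The sulfenic acid `[OH:8][S:6]C1CCC1` is built on a four-membered carbon ring. One carbon of that ring bears S6, S6 bears O8, and O8 bears H8, all through single bonds. Now the changes: O8-H8 breaks, C3-H8 forms as the new bond to hydrogen, and C7-S6 forms as the new bond to sulfur. In the product C3 bears the former H8 beside its methyl group, C7 bears S6 beside its methyl group, and C3-C7 is drawn double. S6 is doubly bonded to O8, which now carries no hydrogen.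

B3LYP-D3(BJ)/def2-SVP, gas phase, for energies, geometries and harmonic frequencies alike; in this class two molecules meet at the saddle point, and both barriers count from the separated molecules.

At absolute zero the vibrations still hold energy, the zero-point energy; its change up to the saddle point corrects the electronic barrier.

On this step a correction of -1.4 kcal/mol links the electronic barrier, 10.8 kcal/mol, to the barrier with zero-point energy, 9.4 kcal/mol.

Counted over 338 of the class's steps, the correction has a median of -1.3 kcal/mol; the middle four fifths reach from -1.6 kcal/mol to -0.7 kcal/mol; the step told here lies inside that range.

The electronic barrier of a further step, lowered by 1.3 kcal/mol, estimates the barrier with zero-point energy; the margin, 0.6 kcal/mol, was enough for at least four in five counted steps.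

What the median correction gives here, 9.5 kcal/mol, misses the computed 9.4 kcal/mol by 0.1 kcal/mol: inside the margin.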